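`CCC[C:9](=[CH2:5])[CH2:7][S@@:6](C)=[O:2]`

A propyl chain sits on C9 and a methyl group sits on S6, and both stay where they are in `CCC[C:9](=[CH2:5])[CH2:7][S@@:6](C)=[O:2]>>CCC[C:9]([CH2:5][O:2][S:6]C)=[CH2:7]`. The step drawn here, read from left to right, is a [2,3]-sigmatropic rearrangement of an allylic sulfoxide or selenoxide (the Mislow-Evans type). The reactant `[CH2:5]=[C:9](CCC)[CH2:7][S@@:6](C)=[O:2]` is an open chain with no ring as drawn. C9 is the central carbon of a three-carbon unit: it carries the propyl chain, a double bond to the methylene end C5 and a single bond to the methylene carbon C7. C7 is bonded in turn to S6. Three groups stand on S6 as drawn: C7, the methyl group and O2, which is drawn with a double bond to sulfur. S6 is drawn as a stereocentre, with a defined configuration. O2 is a terminal oxygen, bonded to sulfur alone. C5 and C7 bear hydrogens and no other substituent.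

One bond forms and one breaks. C5-O2 forms, joining the oxygen to the methylene end. C7-S6 breaks. Along the three carbons, C9-C7 rises to a double bond and C5-C9 drops to a single bond. S6-O2 drops to a single bond. At the saddle point the reacting atoms C5, C9, C7, S6 and O2 form a ring of five atoms.

The product `[CH2:7]=[C:9](CCC)[CH2:5][O:2][S:6]C` has a new carbon-oxygen-sulfur link: C5 now bears O2, and S6 bears O2 and the methyl group, with no stereocentre drawn there. C7 is the new methylene end of the double bond.

Both barriers are electronic energies in the gas phase, counted from the reactant at its lowest located minimum, on geometries from B3LYP-D3(BJ)/def2-SVP. From B3LYP-D3(BJ)/def2-SVP to ωB97M-V/def2-TZVP this step's barrier goes from 13.9 kcal/mol to 28.4 kcal/mol: by +14.5 kcal/mol. Of its class 114 steps are computed alike: for them that move has a median of +12.1 kcal/mol, and eight of ten lie between +7.4 kcal/mol and +13.5 kcal/mol: this step lies over the upper end of that span. For a next step of this class computed alike: add the class's median to the barrier at B3LYP-D3(BJ)/def2-SVP and allow for 4.7 kcal/mol: in eight of ten or more of these steps the sum lay that near the barrier at ωB97M-V/def2-TZVP. For this step too the sum came within the allowance: 26.0 kcal/mol, 2.4 kcal/mol from its barrier at ωB97M-V/def2-TZVP; the allowance is the longer of the span's two sides, so a step beyond the span's nearer end can still lie within the allowance; without the median added the miss is 14.5 kcal/mol; this step is one of the 114 steps counted.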